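`FC(F)[CH2:6][OH:7].C1C[C:1](=[O:4])C1`

The drawing places two fluorines on the carbon next to C6, and two methylene groups of a four-membered ring on either side of C1, in `FC(F)[CH2:6][OH:7].C1C[C:1](=[O:4])C1>>FC(F)[CH:6]=[O:7].C1C[CH:1]([OH:4])C1`. As drawn, from left to right, this step is an uncatalysed transfer of two hydrogens from an alcohol to a carbonyl group. The alcohol `[OH:7][CH2:6]C(F)F` is an ethanol whose terminal carbon bears those two fluorines; C6 carries two hydrogens, one of them H6, and the hydroxyl group made of O7 and H7. The ketone `[O:4]=[C:1]1CCC1` is cyclobutanone, with C1 as its carbonyl carbon, doubly bonded to O4 and bearing no hydrogen. H6 passes from C6 to C1: H6-C6 breaks and H6-C1 forms. H7 passes from O7 to O4: O7-H7 breaks and H7-O4 forms. C6-O7 rises to a double bond, and C1-O4 drops to a single bond. The aldehyde `[O:7]=[CH:6]C(F)F` is difluoroacetaldehyde, its carbon C6 bonded to one hydrogen. The alcohol `[OH:4][CH:1]1CCC1` is cyclobutanol, with C1 bearing the former H6 and the hydroxyl oxygen O4. As its zero a barrier has the separated molecules; the structures are the gas-phase ones throughout, and a solvent model is laid on them in single-point calculations; the barriers told here are electronic energies, all at B3LYP-D3(BJ)/def2-SVP. The barrier of this step is 27.6 kcal/mol in a conductor-like polarizable continuum model of acetonitrile, 27.0 kcal/mol in the SMD (solvation model based on density) continuum model of acetonitrile: a change of -0.6 kcal/mol. Among the steps counted for the class, 249 in all, the barrier shifts by a median of -0.8 kcal/mol, in eight of ten steps by -1.0 kcal/mol to -0.5 kcal/mol; this step is one of the counted; it lies within that span. Turning to a further step of this class, its barrier in the conductor-like model of acetonitrile less 0.8 kcal/mol stands for the one in the SMD model of acetonitrile; the margin on that is 0.3 kcal/mol (so far does the span reach from its median); the margin takes up the spread of the shift: how near a continuum model comes to a real solvent is another matter. With this step's own numbers the rule reads 27.6 kcal/mol less 0.8 kcal/mol, or 26.8 kcal/mol; the calculation in the SMD model of acetonitrile gives 27.0 kcal/mol, and that leaves 0.2 kcal/mol, inside the margin; the barrier in the conductor-like model of acetonitrile, left as it is, lies 0.6 kcal/mol from the value computed in the SMD model of acetonitrile. On the same geometries the more reliable ωB97M-V/def2-TZVP puts this step's gas-phase barrier 9.8 kcal/mol higher than B3LYP-D3(BJ)/def2-SVP does.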